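Which bonds change, and what stands on each side, when the ring in `C[C@H:5]1[S:9][CH:2]=[C:1]1C(F)(F)F>>C/[CH:5]=[C:1](\C(F)(F)F)[CH:2]=[S:9]` opens? As drawn, from left to right, this step is a four-electron ring opening of a 2H-thiete. C5 carries a methyl group and a hydrogen and is a stereocentre as drawn; C1 carries the trifluoromethyl group and C2 a hydrogen. The reactant is a four-membered ring of C5, S9, C2 and C1, in which the sulfur S9 links C5 to C2 and C2-C1 is a double bond. The product is an open-chain thioaldehyde, with S9 at its end on C2 and the methyl group at its other end on C5. S9-C5 breaks, and no new bond joins atoms that were apart. S9-C2 rises to a double bond, C1-C5 rises to a double bond, and C2-C1 drops to a single bond. Across C1-C5 the product is drawn with the methyl group cis to the trifluoromethyl group. A reaction energy is the difference between the reactant and the product, each at its lowest located minimum; one set of geometries, optimised at B3LYP-D3(BJ)/def2-SVP, serves both levels; all energies are electronic energies in the gas phase. From M06-2X/def2-TZVP to ωB97M-V/def2-TZVP this step's reaction energy goes from 0.2 kcal/mol to 1.3 kcal/mol: a shift of +1.1 kcal/mol. Among the 106 steps counted for this class, shifts run from +0.6 kcal/mol to +2.1 kcal/mol in eight cases of ten, with a median of +1.4 kcal/mol; this step, one of those counted, lies inside that span. As to a further step of the class, the estimate of the reaction energy at ωB97M-V/def2-TZVP is the value at M06-2X/def2-TZVP plus 1.4 kcal/mol, with a margin of 0.8 kcal/mol, as far as that span reaches from the median; what the margin covers is the shift's spread among the counted steps, not the error of either level; the margin, 0.8 kcal/mol, is more than half of the median's 1.4 kcal/mol: the rule tells which way the reaction energy shifts rather than by how much. On this step: 0.2 kcal/mol plus 1.4 kcal/mol gives 1.6 kcal/mol, where ωB97M-V/def2-TZVP gives 1.3 kcal/mol, a gap of 0.3 kcal/mol, inside the margin; the rule aside, 1.1 kcal/mol separates the value at M06-2X/def2-TZVP from the value at ωB97M-V/def2-TZVP.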